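`CO[C:6]1=[CH:4][CH:1]=[CH:5][C@@H:8]1[SiH3:7]>>CO[C@@:6]1([SiH3:7])[CH:4]=[CH:1][CH:5]=[CH:8]1`

`CC(=O)OC[C:6]1=[CH:4][CH:1]=[CH:5][C@@H:8]1[SiH3:7]>>CC(=O)OC[C@@:6]1([SiH3:7])[CH:4]=[CH:1][CH:5]=[CH:8]1`

As drawn, from left to right, either reaction is a [1,5]-sigmatropic shift of a silyl group around a cyclopentadiene ring.

The single change between the two structures is the group on C6: the methoxy member has a methoxy group there, bonded through its oxygen, and the acetoxymethyl member has an acetoxymethyl group, bonded through its methylene carbon, whose oxygen in turn carries an acetyl group. Each reactant is built on a five-membered carbon ring. Its double bonds are C6-C4 and C1-C5, and its saturated ring carbon, C8, holds one hydrogen and the silyl group, whose silicon is Si7. C8 and C6 are direct neighbours in the ring. In both reactions the Si7-C8 bond breaks and the Si7-C6 bond forms. Around the ring, C6-C4 and C1-C5 each drop to a single bond, and C4-C1 and C8-C5 each rise to a double bond. The varied group sits directly on a reacting atom: on C6, the atom that gains the bond to silicon, and next to C8, the atom that loses it. Each product is again a cyclopentadiene. Its saturated ring carbon is C6, which holds the silyl group and the methoxy group in the one product, the silyl group and the acetoxymethyl group in the other.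

Gaps of 1.0 kcal/mol or less are left uncalled; no structure is optimised anew for the other kind of energy: geometries and harmonic frequencies are those of B3LYP-D3(BJ)/def2-SVP; the level B3LYP-D3(BJ)/def2-SVP and the gas phase hold for every barrier here; either member's barrier starts from the reactant at its lowest located minimum; a free energy here means 298.15 K and an ideal gas at 1 atm for every molecule.

In electronic energy one finds a barrier of 20.9 kcal/mol for the methoxy member and of 16.6 kcal/mol for the acetoxymethyl member; the gap is 4.3 kcal/mol, and the lower barrier is the acetoxymethyl member's.

The barriers in free energy are 21.2 kcal/mol for the methoxy member and 17.4 kcal/mol for the acetoxymethyl member; between the two lies a gap of 3.8 kcal/mol, the acetoxymethyl member being the lower.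

Going from electronic energy to free energy, the barrier of the methoxy member moves by +0.3 kcal/mol, that of the acetoxymethyl member by +0.8 kcal/mol; with its sign, as the acetoxymethyl member's barrier less the methoxy member's, the gap reads -4.3 kcal/mol and then -3.8 kcal/mol: a move of 0.5 kcal/mol.

For the 132 pairs counted in this class, which 107 reactions make up, 0.5 kcal/mol is the median size of a barrier's move and 0.3 kcal/mol that of a gap's; eight of ten gaps move by 0.6 kcal/mol or less; where the gap is called in electronic energy, in 98 pairs, the order holds in free energy in 93, turns in none and is too close to call in 5; the count holds this pair too.

With a further pair of the class in view, the estimate of the gap in free energy is the gap in electronic energy, to within 0.6 kcal/mol in eight cases of ten; a barrier by itself moves by 0.5 kcal/mol in the median, more than a gap (0.3 kcal/mol) but less than twice as far; what is counted is how the change of the kind of energy carries through a pair, not the error of the harmonic treatment.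

This pair's gap moves by 0.5 kcal/mol, within the 0.6 kcal/mol that eight of ten keep; the acetoxymethyl member has the lower barrier in electronic energy and in free energy alike: the order holds.

How often such an estimate holds was counted on some computed cases of the class; for further cases it may hold less often.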